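`O=[N+]([O-])/[CH:7]=[CH:5]/[CH:4]=[CH2:6].CN(C)C(=O)C[CH:1]=[O:2]`

Start with the ring of six reacting atoms in which the bonds change: C7, C5, C4, C6, O2 and C1. You close it in this step: `O=[N+]([O-])/[CH:7]=[CH:5]/[CH:4]=[CH2:6].CN(C)C(=O)C[CH:1]=[O:2]>>CN(C)C(=O)C[C@@H:1]1[C@H:7]([N+](=O)[O-])[CH:5]=[CH:4][CH2:6][O:2]1`. As drawn, from left to right, this step is a hetero-Diels-Alder reaction of a diene with a heterodienophile.

Read the left side with me. C7 carries the nitro group, C5 and C4 lie next along the chain, and C6 is its methylene end. On the other molecule, C1 and O2 are the aldehyde carbon and its oxygen, and C1 stands one methylene away from the dimethylamide group. Which bonds change? Two bonds form, C7-C1 and C6-O2. C1-O2, C7-C5 and C4-C6 each drop to a single bond, and C5-C4 rises to a double bond. The transition state is endo.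

How high is the barrier of this step? From where do you count it, with which method, in which medium, and how much does each choice move the number?

Settle the convention now: energies are given in electronic energy at ωB97M-V/def2-TZVP//B3LYP-D3(BJ)/def2-SVP in the gas phase and a barrier is counted from the separated molecules, unless something else is named. On that footing the step has a 22.1 kcal/mol barrier at ωB97M-V/def2-TZVP//B3LYP-D3(BJ)/def2-SVP in the gas phase, in electronic energy, above the separated molecules.

What is your zero? The separated molecules are one choice. The complex that the two partners form is another. The same saddle point then carries a 27.1 kcal/mol barrier at ωB97M-V/def2-TZVP//B3LYP-D3(BJ)/def2-SVP in the gas phase, in electronic energy, above the complex of the two partners. How far apart do the two zeros lie on the level of the geometries? Counted from the complex of the two partners the barrier in electronic energy at B3LYP-D3(BJ)/def2-SVP in the gas phase is 9.5 kcal/mol higher than counted from the separated molecules. The depth of the complex is no sharp number here: in a double-zeta basis close partners borrow each other's basis functions, and that lowers both the complex and the transition state by a few kcal/mol against the separated molecules.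

Now for the method. Level after level on the same structures (the saddle point and the minima on both sides, from B3LYP-D3(BJ)/def2-SVP), the barrier in electronic energy above the separated molecules in the gas phase reads 15.4 kcal/mol at B3LYP-D3(BJ)/def2-SVP, 22.0 kcal/mol at B3LYP-D3(BJ)/def2-TZVP, 19.2 kcal/mol at M06-2X/6-311+G(d,p), 16.4 kcal/mol at M06-2X/6-31G(d) and 22.1 kcal/mol at ωB97M-V/def2-TZVP. What does each of these do against the geometry's own level? Take them one by one. Going from B3LYP-D3(BJ)/def2-SVP to B3LYP-D3(BJ)/def2-TZVP//B3LYP-D3(BJ)/def2-SVP, in electronic energy in the gas phase, raises the barrier, counted from the separated molecules, by 6.6 kcal/mol. Next, going from B3LYP-D3(BJ)/def2-SVP to M06-2X/6-311+G(d,p)//B3LYP-D3(BJ)/def2-SVP, in electronic energy in the gas phase, raises the barrier, counted from the separated molecules, by 3.8 kcal/mol. Last of the three, going from B3LYP-D3(BJ)/def2-SVP to M06-2X/6-31G(d)//B3LYP-D3(BJ)/def2-SVP, in electronic energy in the gas phase, moves the barrier, counted from the separated molecules, by 1.0 kcal/mol: the two values count as about the same.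

And the medium? Two solvents come in, each through two continuum models. The barrier, counted from the separated molecules, rises by 2.6 kcal/mol on the way from the gas phase into a conductor-like polarizable continuum model of acetonitrile, at B3LYP-D3(BJ)/def2-SVP, in electronic energy, and the barrier, counted from the separated molecules, rises by 2.2 kcal/mol on the way from the gas phase into the SMD (solvation model based on density) continuum model of acetonitrile, at B3LYP-D3(BJ)/def2-SVP, in electronic energy. For the other solvent, the barrier, counted from the separated molecules, rises by 1.5 kcal/mol on the way from the gas phase into a conductor-like polarizable continuum model of toluene, at B3LYP-D3(BJ)/def2-SVP, in electronic energy, and the barrier, counted from the separated molecules, rises by 2.2 kcal/mol on the way from the gas phase into the SMD (solvation model based on density) continuum model of toluene, at B3LYP-D3(BJ)/def2-SVP, in electronic energy.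

Where does the step lead? It ends at `CN(C)C(=O)C[C@H:1]1[O:2][CH2:6][CH:4]=[CH:5][C@H:7]1[N+](=O)[O-]`, a six-membered ring that contains O2. The step has a reaction energy of -14.3 kcal/mol at B3LYP-D3(BJ)/def2-SVP in the gas phase, in electronic energy, between the minima at the two ends of the path. It has a reaction energy of -19.9 kcal/mol at ωB97M-V/def2-TZVP//B3LYP-D3(BJ)/def2-SVP in the gas phase, in electronic energy, between the minima at the two ends of the path.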